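Look at the board with me: `N#[C:8][CH:3](N)[C:6](=O)[NH2:1]>>N[CH:3]=[C:6]=O.N#[C:8][NH2:1]` is the first reaction, and `C[CH2:2][CH:9](O)CC(O)C(=O)[NH2:4]>>C[CH3:2].O=C1[C@H](O)C[C@@H:9](O)[NH:4]1` is the second reaction.

Start with the first reaction and read its one reactant, `N#[C:8][CH:3](N)[C:6](=O)[NH2:1]`. It is a primary amide built around one carbon, C3. C3 carries one hydrogen, a free amino group, the cyano group through its carbon C8, and the amide group through its carbonyl carbon C6. The amide nitrogen, N1, is bonded to C6 and holds two hydrogens. Now take the labels across the arrow. N1-C8 forms, C3-C8 breaks and C6-N1 breaks, and C3-C6 rises to a double bond. You see that N1 lets go of the carbonyl carbon and takes up the cyano carbon, while the cyano carbon lets go of C3. The reacting atoms, N1, C8, C3 and C6, form a ring of four at the saddle point. What is there at the end that was not there at the start? Two molecules in place of one: `N[CH:3]=[C:6]=O`, a ketene whose C3 still holds its hydrogen and its amino group, and `N#[C:8][NH2:1]`, cyanamide, in which the nitrogen of the old amide is joined to the cyano carbon. Every hydrogen stays on the atom that held it at the start: the two on N1 travel with N1, and the one on C3 stays on C3.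

Each barrier is counted from the minimum at the reactant end of the path; all stand at ωB97M-V/def2-TZVP on geometries from B3LYP-D3(BJ)/def2-SVP in the gas phase. Zero-point and thermal terms come from a frequency calculation at B3LYP-D3(BJ)/def2-SVP, at 298.15 K. The barrier of the first reaction, kind by kind, in kcal/mol: 85.6 (electronic energy), 83.3 (with zero-point energy), 82.9 (enthalpy), 84.1 (free energy, harmonic, 1 atm), 83.8 (free energy, low modes after Grimme, 1 M).

Turn to the second reaction and its reactant, `C[CH2:2][CH:9](O)CC(O)C(=O)[NH2:4]`. It is again a primary amide, now at the end of a chain of six carbons. Next to the carbonyl carbon stands a carbon with a hydroxy group, then a methylene group, then C9, which bears the other hydroxy group, and C9 carries an ethyl group whose methylene carbon is C2. The amide nitrogen is N4, and H4 is one of its two hydrogens. Across the arrow four bonds change. C2-H4 forms and C9-N4 forms; N4-H4 breaks and C9-C2 breaks. The nitrogen hands H4 to the ethyl group and takes that group's place on C9. C2, H4, N4 and C9 are the reacting atoms, and they form a ring of four at the saddle point. The ethyl group leaves with H4 as ethane, `C[CH3:2]`. What stays is `O=C1[C@H](O)C[C@@H:9](O)[NH:4]1`, a lactam: a ring of five made of N4, C9, the methylene carbon, the hydroxy-bearing carbon and the carbonyl carbon, with both hydroxy groups still in place.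

From electronic energy to free energy, the second reaction's barrier in kcal/mol reads 89.0 (electronic energy), 84.7 (zero-point energy added), 84.2 (enthalpy), 85.5 (free energy, harmonic, 1 atm), 85.1 (free energy, low modes after Grimme, 1 M). From 1 atm to 1 M neither free-energy barrier moves: in each reaction one species becomes one saddle point. The low modes' treatment after Grimme moves the first reaction's barrier by -0.3 and the second's by -0.4 kcal/mol in the last step, apart from the standard state.

Reading the named atoms of the two drawings side by side, you find that one or more of the bonds that form or break in the second reaction end at a hydrogen atom, in the first reaction none does; both start from one molecule and end as more than one. There is much else to read off the board. Both reactants are primary amides, and in both the amide nitrogen is among the reacting atoms and makes a new bond to carbon. In both a carbon-carbon bond breaks, and in both the reacting atoms form a ring of four at the saddle point. Now the contrasts. In the first reaction the nitrogen leaves its carbonyl carbon, and the amide group is gone at the end; in the second reaction the nitrogen keeps its carbonyl carbon, and the amide group lives on inside a ring. The first reaction starts with a cyano group and an amino group on one carbon; the second reaction starts with two hydroxy groups and an ethyl end on a chain. The first reaction gives two open molecules, one with a new carbon-carbon double bond; the second reaction gives one open molecule and one ring, and all its new bonds are single.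

For the cyano amide that splits and the hydroxy amide that closes a ring, the calculation finds that in electronic energy the second reaction's barrier is the higher by 3.4 kcal/mol, in free energy (low modes after Grimme, 1 M) by 1.3 kcal/mol: the gap has shrunk by 2.1 kcal/mol. One reaction moves a hydrogen from nitrogen to carbon and the other leaves every hydrogen where it was, and zero-point energy shifts the second reaction's barrier by -4.3 and the first reaction's by -2.3 kcal/mol; 2.0 kcal/mol lies between the two steps, and the lower one is the second reaction's. Count the bonds to hydrogen off the two reactants, five in the cyano amide and thirteen in the hydroxy amide, and keep them in mind: the first reaction has five modes above 2,500 cm-1 in the reactant and five at the saddle point; the second has thirteen and twelve; in both the first count equals the number of bonds to hydrogen atoms. With N4-H4, the bond to hydrogen that breaks on the way to the lactam, in view, the modes above 2,500 cm-1 move the first reaction's barrier by -0.6 and the second's by -5.9 kcal/mol: the second reaction's part is the lower by 5.3 kcal/mol; all other modes together move the first's by -1.7 and the second's by +1.6 kcal/mol. Hydrogen among the reacting atoms or hydrogen as a bystander: the zero-point step is the lower where a hydrogen is among the atoms whose bonds form or break, as in 78 of 100 pairs of this kind. The modes above 2,500 cm-1 are the stretches of the bonds to hydrogen; in the second reaction the hydrogen whose bond breaks has no such stretch at the saddle point, and that stretch's zero-point energy comes off the barrier. Place the splitting of the cyano amide among its computed relatives: among the 2,894 reactions from one molecule with no hydrogen among the atoms whose bonds form or break, whose changing bonds close a ring of four, the zero-point step has a median of -1.9 and its first and last tenth at -3.3 and -0.8 kcal/mol: the first reaction's, -2.3 kcal/mol, lies between these two tenths. Then do likewise for the ring closure that gives the lactam and ethane: among the 268 reactions from one molecule, where a hydrogen goes from nitrogen to carbon, the zero-point step has a median of -3.8 and its first and last tenth at -5.5 and -2.9 kcal/mol: the second reaction's, -4.3 kcal/mol, lies between these two tenths.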